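Read the drawing before anything else: `c1c(C)c([C:1](c2nc3c(s2)cccc3)=[CH2:2])ccc1C.C[CH:8]C>>C[CH:8]([CH2:2][C:1](c1ccc(cc1C)C)c1nc2ccccc2s1)C`. C1 carries two rings: a benzothiazolyl ring, bonded through the carbon between its nitrogen and sulfur, and a dimethylphenyl ring with one methyl group right next to the attachment point. C2 is the methylene end of the alkene and bears only hydrogens. C8 is the radical carbon of the isopropyl radical, flanked by two methyl groups.

The drawing shows an attack of a carbon radical on the methylene end of a vinyl arene. One bond forms, C2-C8, and C2-C1 falls to a single bond. In the product as drawn, the radical centre sits on C1.

The forecaster reasoned that both rings would stabilise the unpaired electron on C1. It reasoned that the electron-rich isopropyl radical would find a polar match in the benzothiazolyl ring. The forecaster expected a clearly exothermic step with a sigma bond replacing a pi bond. That should give an early transition state with a long forming bond. The forecaster assumed an intrinsic electronic barrier plus a small free-energy increment.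

In the reactant the alkene bond shows C2-C1 measuring 1.33 Å at the path's start. The transition state has C2-C8 at 2.40 Å at the saddle, with C2-C1 at 1.35 Å in the transition state. The forecast of 2.31 Å for C2-C8 came out 0.09 Å too short. The product shows C2-C1 at 1.50 Å at the path's product end and C2-C8 at 1.54 Å in the path's last minimum.

Now the energy. Gas-phase free energy (low modes treated after Grimme, at 298 K and 1 atm) is meant, counted from the partners' complex. The source of energies and structures is OrbMol v2, which is a neural network potential. For this addition the calculation returns a barrier that comes to 5.5 kcal/mol. The blind forecast of 8.0 kcal/mol for the barrier turned out 2.5 kcal/mol too high. The product side comes with a -29.3 kcal/mol reaction energy between the path's two minima. The start is one located arrangement of the partners, in one conformer, which need not be the lowest. The potential was fitted to ωB97M-V/def2-TZVPD.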